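In `C/[CH:8]=[CH:7]\[C:5](O)=[O:6]` the reacting atoms form an unbroken chain. C8 is an alkene carbon that carries a methyl group and one hydrogen. C7, its partner in the double bond, carries one hydrogen and is joined to the carboxyl carbon C5. C5 bears a hydroxyl group and the carbonyl oxygen O6. The methyl group and the carboxyl group stand on the same side of the double bond as drawn, so C8 and O6 are the two ends of a chain of four atoms, O6, C5, C7 and C8.

The product `C[CH:8]1[O:6][C:5](O)=[CH:7]1` is a ring in which these ends are joined. C8-O6 forms. C7-C8 drops to a single bond. C5-C7 rises to a double bond. C5-O6 drops to a single bond. The hydroxyl group remains on C5 and the methyl group on C8, and no hydrogen changes its place. At the saddle point the reacting atoms form a ring of four atoms. One new bond and three changes of bond order thus belong to the same step, written in full as `C/[CH:8]=[CH:7]\[C:5](O)=[O:6]>>C[CH:8]1[O:6][C:5](O)=[CH:7]1`.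

The saddle point and the minima on both sides of it were optimised at B3LYP-D3(BJ)/def2-SVP, and every other level enters as a single point on those geometries. Two questions are open. How high does the saddle point stand above the acid? By how much does that number move when the level is changed while the geometries are kept?

An energy needs its convention: the level is B3LYP-D3(BJ)/def2-SVP in the gas phase and the energies are given in electronic energy, unless something else is named; a barrier is counted from the minimum at the reactant end of the path. For the climb from the acid to the four-membered ring of reacting atoms the calculation gives a barrier of 59.8 kcal/mol in electronic energy above the minimum at the reactant end of the path at B3LYP-D3(BJ)/def2-SVP in the gas phase. With the same functional and basis set, taken without the dispersion term, the calculation gives a barrier of 59.8 kcal/mol in electronic energy above the minimum at the reactant end of the path at B3LYP/def2-SVP//B3LYP-D3(BJ)/def2-SVP in the gas phase. The next functional, with its own basis set, yields a barrier of 60.7 kcal/mol in electronic energy above the minimum at the reactant end of the path at M06-2X/def2-TZVP//B3LYP-D3(BJ)/def2-SVP in the gas phase. The third functional yields a barrier of 58.2 kcal/mol in electronic energy above the minimum at the reactant end of the path at ωB97M-V/def2-TZVP//B3LYP-D3(BJ)/def2-SVP in the gas phase.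

The energy of the ring relative to the acid is the second quantity of the step. At the geometry's own level the calculation gives a reaction energy of 37.0 kcal/mol in electronic energy between the minima at the two ends of the path at B3LYP-D3(BJ)/def2-SVP in the gas phase. The single points follow in the same sequence of levels, beginning with a reaction energy of 36.5 kcal/mol in electronic energy between the minima at the two ends of the path at B3LYP/def2-SVP//B3LYP-D3(BJ)/def2-SVP in the gas phase. Next comes a reaction energy of 32.6 kcal/mol in electronic energy between the minima at the two ends of the path at M06-2X/def2-TZVP//B3LYP-D3(BJ)/def2-SVP in the gas phase. The series closes with a reaction energy of 33.3 kcal/mol in electronic energy between the minima at the two ends of the path at ωB97M-V/def2-TZVP//B3LYP-D3(BJ)/def2-SVP in the gas phase.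

There remain the shifts of the barrier against the geometry's own level. According to the calculation, going from B3LYP-D3(BJ)/def2-SVP to B3LYP/def2-SVP//B3LYP-D3(BJ)/def2-SVP, in electronic energy in the gas phase, moves the barrier, counted from the minimum at the reactant end of the path, by 0.0 kcal/mol, which counts as about the same. For the second functional, going from B3LYP-D3(BJ)/def2-SVP to M06-2X/def2-TZVP//B3LYP-D3(BJ)/def2-SVP, in electronic energy in the gas phase, moves the barrier, counted from the minimum at the reactant end of the path, by 0.9 kcal/mol, which counts as about the same. For the third, going from B3LYP-D3(BJ)/def2-SVP to ωB97M-V/def2-TZVP//B3LYP-D3(BJ)/def2-SVP, in electronic energy in the gas phase, lowers the barrier, counted from the minimum at the reactant end of the path, by 1.5 kcal/mol.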